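Given `[CH:3](/C(O)=O)=[CH:2]\c1ncc2c(cc(cn2)O[C@@H](C)c2c(Cl)cccc2Cl)c1C1CC1.[CH:8]1C[CH:6]=[CH:4][CH:9]=1>>[CH:9]1=[CH:4][C@@H:6]2[C@H:3](C(O)=O)[C@@H:2](c3c(C4CC4)c4c(cn3)ncc(c4)O[C@@H](C)c3c(cccc3Cl)Cl)[C@H:8]1C2`, the forecaster thought first of a single concerted step. Read left to right, the step is a Diels-Alder reaction. The forecaster had the structures, the bonds that change, the method and the questions, but no number.

What do the drawn structures fix? In the substrate, C2 carries the fused ring system and C3 carries the carboxylic acid group. In the cyclopentadiene, C8 and C6 flank the methylene carbon of the ring. In the product, C2-C8 and C3-C6 are new bonds. C2-C3, C8-C9 and C4-C6 have dropped to single bonds, and C9-C4 has risen to a double bond.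

Which new bond should be the shorter at the saddle point? The forecaster reasoned that the carboxyl group would make C2 the main electrophilic site. The fused ring should favour attack at C3 instead. The forecaster argued that the ortho cyclopropyl group should twist that ring and weaken its competing pull. The forecaster concluded that the carboxyl group should dominate, so C2-C8 should be the shorter bond. The forecaster expected only a moderate gap because the incoming diene carbon would have to approach next to the ring.

How high should the barrier be? The forecaster judged the cyclopentadiene a very reactive partner. The forecaster reasoned that the barrier would include the loss of the contacts holding the two partners together, and that this loss would raise it. The forecaster expected substitution at both alkene ends to cost conjugation and add a penalty at C2. The forecaster thought the inductive pull of the ring would offset part of that penalty.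

Now the calculation, and the height of the barrier. Energies are gas-phase electronic energy, counted from the complex of the two partners. The origin of both geometries and energies is a neural network potential, OrbMol v2. The potential mimics ωB97M-V with def2-TZVPD. A small network taught on similar steps at the potential's target DFT level corrected geometries and energies alike. The calculation gives a barrier of 19.7 kcal/mol. The blind guess of 21.0 kcal/mol for the barrier lies 1.3 kcal/mol over the calculated value. One conformer and arrangement of the partners was followed, and a lower one may exist.

What energy does the whole step carry? It comes with an energy change of -19.6 kcal/mol between the minima at either end.

Next come the bonds and the charge. GFN2-xTB yielded both the charges and the Wiberg bond orders. The two new bonds show a C2-C8 bond order of 0.35 in the transition structure and a C3-C6 bond order of 0.30. The alkene of the substrate has a C2-C3 bond order of 1.41. The ring of the cyclopentadiene has a C8-C9 bond order of 1.44, a C9-C4 bond order of 1.41 and a C4-C6 bond order of 1.45. Between the partners, the cyclopentadiene has given up electron density at the transition state, and the substrate has taken up electron density at the transition state.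

What remains is the pair of distances. For scale, the new bonds come to a C2-C8 distance of 1.57 Å at the end of the path and a C3-C6 distance of 1.57 Å at the product end of the path. The optimised transition state has C2-C8 measuring 2.16 Å. The forecast of 2.18 Å for C2-C8 is 0.02 Å longer than the calculated value. The other new bond shows a C3-C6 distance of 2.23 Å at the saddle. The guess of 2.30 Å for C3-C6 is 0.07 Å longer than the calculated value. The carbonyl group on the alkene lies under the diene (endo), and the other approach is not told here.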